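Look at the drawing: `C[S@:2]([CH2:3][C:6](C=O)=[CH2:4])=[O:5]>>C[S:2][O:5][CH2:4][C:6](C=O)=[CH2:3]`. What sits on the sulfur? S2 carries a methyl group, the oxygen O5 and the methylene carbon C3. C3 is joined to C6, and C6 carries a formyl group and the double bond to the terminal carbon C4. So the aldehyde stands on the central carbon of the allyl unit. Now compare the two sides. C4-O5 forms and C3-S2 breaks. C6-C3 rises to a double bond, C4-C6 drops to a single bond, and S2-O5 drops to a single bond. At the transition state the reacting atoms S2, O5, C4, C6 and C3 form a ring of five atoms.

As drawn, from left to right, this step is a [2,3]-sigmatropic rearrangement of an allylic sulfoxide or selenoxide (the Mislow-Evans type).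

What would you expect from these structures? The forecaster reasoned that the aldehyde should be conjugated with a double bond on both sides, and that its effect should largely cancel in the reaction energy. The forecaster argued that a sulfoxide should be strongly favoured over a sulfenate ester. It expected a step that runs uphill. The forecaster pictured a slightly anionic allyl fragment at the transition state. A formyl group on the central carbon should stabilise that mildly, and the barrier should then sit only a little under that of a plain allyl sulfoxide.

So how high is the climb? Before you answer, fix the terms: the level is ωB97M-V/def2-TZVP//B3LYP-D3(BJ)/def2-SVP in the gas phase and the energies are given in electronic energy, unless something else is named; a barrier is counted from the reactant at its lowest located minimum. The calculation gives a 24.2 kcal/mol barrier in electronic energy above the reactant at its lowest located minimum at ωB97M-V/def2-TZVP//B3LYP-D3(BJ)/def2-SVP in the gas phase. The blind forecast of 23.0 kcal/mol for the barrier in electronic energy above the reactant at its lowest located minimum at ωB97M-V/def2-TZVP//B3LYP-D3(BJ)/def2-SVP in the gas phase lies 1.2 kcal/mol under the calculated value and counts as a hit.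

Is that the only number you could quote for this saddle point? Step through the kinds of energy, starting from the bare electronic one. The ladder continues with a 23.5 kcal/mol barrier in electronic energy with zero-point energy above the reactant at its lowest located minimum at ωB97M-V/def2-TZVP//B3LYP-D3(BJ)/def2-SVP in the gas phase.

What is the enthalpy of activation? It is the heat that the molecule takes up on its way from the reactant to the transition state, with zero-point and thermal motion counted and entropy left out. Here you read a 23.2 kcal/mol barrier in enthalpy above the reactant at its lowest located minimum at ωB97M-V/def2-TZVP//B3LYP-D3(BJ)/def2-SVP in the gas phase.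

Next on the ladder stands a 23.9 kcal/mol barrier in free energy (harmonic, 1 atm) above the reactant at its lowest located minimum at ωB97M-V/def2-TZVP//B3LYP-D3(BJ)/def2-SVP in the gas phase. The treatment of the low modes brings a 23.7 kcal/mol barrier in free energy (low modes after Grimme, 1 atm) above the reactant at its lowest located minimum at ωB97M-V/def2-TZVP//B3LYP-D3(BJ)/def2-SVP in the gas phase. And the standard state? You get a 23.9 kcal/mol barrier in free energy (harmonic, 1 M) above the reactant at its lowest located minimum at ωB97M-V/def2-TZVP//B3LYP-D3(BJ)/def2-SVP in the gas phase. Its partner is a 23.7 kcal/mol barrier in free energy (low modes after Grimme, 1 M) above the reactant at its lowest located minimum at ωB97M-V/def2-TZVP//B3LYP-D3(BJ)/def2-SVP in the gas phase.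

Where does the step lead? The path has a 5.9 kcal/mol reaction energy in electronic energy between the minima at the two ends of the path at ωB97M-V/def2-TZVP//B3LYP-D3(BJ)/def2-SVP in the gas phase. The same path has a -4.2 kcal/mol reaction energy in electronic energy between the minima at the two ends of the path at B3LYP-D3(BJ)/def2-SVP in the gas phase. The two sides show a 3.5 kcal/mol reaction energy in electronic energy between the separate, relaxed molecules of the two sides at ωB97M-V/def2-TZVP//B3LYP-D3(BJ)/def2-SVP in the gas phase. The blind forecast of 7.0 kcal/mol for the reaction energy in electronic energy between the separate, relaxed molecules of the two sides at ωB97M-V/def2-TZVP//B3LYP-D3(BJ)/def2-SVP in the gas phase lies 3.5 kcal/mol over the calculated value.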